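Look at the groups on the reacting atoms in `COC(=O)[N-:4]/[N+:2](C)=[N:8]/C.c1cc([C:5]#[CH:9])co1>>COC(=O)[N:4]1[N:2](C)[N:8](C)[CH:9]=[C:5]1c1ccoc1`. The step drawn here, read from left to right, is a 1,3-dipolar cycloaddition of an azimine to an alkyne.

The azimine is a chain of three nitrogens, and each of them carries one group. N4 at one end bears the methoxycarbonyl group and the formal negative charge. N2 in the middle bears a methyl group and the formal positive charge. N8 at the other end bears a methyl group and is drawn with a double bond to N2. The alkyne is terminal: C9 carries a hydrogen, and C5 carries a furan ring, attached through a ring carbon that has one other ring carbon between it and the ring oxygen.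

Two bonds form, each from an end nitrogen to an alkyne carbon. N8-C9 forms between the methyl-bearing end of the chain and the hydrogen-bearing carbon. N4-C5 forms between the end with the methoxycarbonyl group and the carbon with the furan ring. N8-N2 drops to a single bond. The triple bond C9-C5 becomes a double bond. The product is a ring of five atoms, N4, N2, N8, C9 and C5, drawn with no formal charges. Its three nitrogens stand in a row, each joined to its neighbour by a single bond.

Barriers are heights above the separated molecules; the geometries are those optimised in the gas phase, and a solvent model enters by single-point energies on them; barriers are told in electronic energy, at B3LYP-D3(BJ)/def2-SVP. In a conductor-like polarizable continuum model of acetonitrile this step's barrier is 10.0 kcal/mol; in the SMD (solvation model based on density) continuum model of acetonitrile it is 9.1 kcal/mol: a change of -0.9 kcal/mol. In the class as counted, 418 steps, the median of the shifts is -1.0 kcal/mol, and -1.5 kcal/mol to -0.5 kcal/mol is the span of eight in ten; this step belongs to those counted and lies within that span. As for a further step of this class, the estimate of the barrier in the SMD model of acetonitrile is the value in the conductor-like model of acetonitrile less 1.0 kcal/mol, the margin being 0.5 kcal/mol, the span's greatest distance from the median; the margin tells how well the one model's barrier can stand in for the other's, nothing on either model's accuracy. For the step at hand, 10.0 kcal/mol less 1.0 kcal/mol gives 9.0 kcal/mol; the barrier computed in the SMD model of acetonitrile is 9.1 kcal/mol; the gap, 0.1 kcal/mol, lies inside the margin; without the 1.0 kcal/mol of the rule the gap is 0.9 kcal/mol.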